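Two bonds have to be made in `C/[C:8](c1ccc([N+](=O)[O-])cc1)=[S+:5]\[O-:1].FC(F)(F)[C:7]#[CH:9]>>C[C@@:8]1(c2ccc([N+](=O)[O-])cc2)[S:5][O:1][C:7](C(F)(F)F)=[CH:9]1`: C8-C9 and O1-C7. Nothing drawn has to break outright. C8-S5 drops to a single bond, and C9-C7 drops to a double bond.

As drawn, from left to right, this step is a 1,3-dipolar cycloaddition of a sulfine (a thiocarbonyl oxide) to an alkyne.

Trust only what the drawing shows. In `C/[C:8](=[S+:5]\[O-:1])c1ccc([N+](=O)[O-])cc1`, C8 carries a methyl group and a benzene ring with a nitro group para to it, and it is doubly bonded to S5. S5 bears the formal plus charge, and O1, attached to S5, bears the formal minus charge. In `[CH:9]#[C:7]C(F)(F)F`, C7 carries the trifluoromethyl group, C9 carries a hydrogen, and a triple bond joins the two. On the right, `C[C@:8]1(c2ccc([N+](=O)[O-])cc2)[CH:9]=[C:7](C(F)(F)F)[O:1][S:5]1` holds a ring of five atoms: C8, S5, O1, C7 and C9. S5-O1 is drawn single on both sides of the arrow. C8 ends up with its methyl group, its benzene ring, S5 and C9 around it.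

The drawing gives atoms and bonds and stops there; every height and distance has to come from the calculation. Two conventions apply: the level is B3LYP-D3(BJ)/def2-SVP in the gas phase and the energies are given in electronic energy, unless something else is named; a barrier is counted from the complex of the two partners, and the bond orders are of Wiberg's kind, in the IAO basis.

How many stages does the path have? The path has a single stage. Where on that path does the transition state lie? The transition state comes at 39% of the stretch of the path in which the bonds change, and judged by how far the bond changes have come, the transition state is early. What stands at that point between C8 and C9, and between O1 and C7? At 39% of the stretch of the path in which the bonds change the electronic energy at B3LYP-D3(BJ)/def2-SVP in the gas phase is 17.0 kcal/mol above the complex of the two partners, with C8-C9 at 2.25 Å (bond order 0.32), O1-C7 at 2.09 Å (0.31).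

How high is the climb to that point? The calculation gives a 17.0 kcal/mol barrier in electronic energy above the complex of the two partners at B3LYP-D3(BJ)/def2-SVP in the gas phase. Beside it stands a 23.4 kcal/mol barrier in electronic energy above the complex of the two partners at ωB97M-V/def2-TZVP//B3LYP-D3(BJ)/def2-SVP in the gas phase.

Do C8-C9 and O1-C7 change at one time or in turn? C8-C9 is half changed at 51% of the stretch of the path in which the bonds change, and O1-C7 is half changed at 55% of that stretch.

And what do C8-C9 and O1-C7 show further along? At 77% of the stretch of the path in which the bonds change the electronic energy at B3LYP-D3(BJ)/def2-SVP in the gas phase is 11.5 kcal/mol below the complex of the two partners, with C8-C9 at 1.85 Å (bond order 0.82), O1-C7 at 1.64 Å (0.84). At 77% of that stretch the path is not yet at its end: the energy there lies 43.5 kcal/mol above the minimum at the product end of the path. For the step as a whole, the calculation finds a reaction energy of -55.0 kcal/mol in electronic energy between the minima at the two ends of the path at B3LYP-D3(BJ)/def2-SVP in the gas phase. The def2-SVP basis is too small for the bonds of oxidised sulfur. On the same geometries the more reliable ωB97M-V/def2-TZVP gives this step a reaction energy of -48.7 kcal/mol.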